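How high is the saddle point between these two molecules and their ring product, and what stands at it?

The reaction as drawn is `C1C[N+:7]([O-:2])=[CH:9]C1.C[C:4](C1CC1)=[S:5]>>C[C@:4]1(C2CC2)[O:2][N:7]2CCC[C@H:9]2[S:5]1`. As drawn, from left to right, this step is a 1,3-dipolar cycloaddition of a nitrone to a thiocarbonyl group. Partner A is `[O-:2][N+:7]1=[CH:9]CCC1`, which bears O2, N7 and C9, and partner B is `C[C:4](=[S:5])C1CC1`, which bears C4 and S5.

Start with what the drawing settles. In partner A, N7 carries a formal positive charge and O2, joined to it, a formal negative charge. N7 is double-bonded to C9, which carries a hydrogen, and both atoms stand in a five-membered ring completed by three methylene groups. In partner B, C4 bears a methyl group and a cyclopropyl group and is double-bonded to S5. Two bonds have to form, C9-S5 and O2-C4, and the product gains a new five-membered ring of C4, O2, N7, C9 and S5, fused to the old ring along C9-N7. C9-N7 drops to a single bond, and S5-C4 drops to a single bond.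

The drawing leaves the rest open. Does the path have more than one stage? Along the path the bonds change in one stage. How long are the new bonds at the saddle point? The exo structure of the calculation has 2.48 Å for C9-S5 and 1.90 Å for O2-C4 at the transition state. A length needs a yardstick. The product supplies it, with C9-S5 measuring 1.89 Å at the product end of the path and O2-C4 measuring 1.47 Å.

A sceptic also wants a measure of bonding itself. Here by bond order is meant the Wiberg bond order in the IAO basis, by charge the IAO charge, at B3LYP-D3(BJ)/def2-SVP. How far has each new bond come? C9-S5 stands at 37% of its change in bond order at the transition state, and O2-C4 stands at 49% of its change in bond order. Where does that place the structure on the path? The two forming bonds have made 43% of their change in bond order on average, and the saddle point is central. What of the bonds that lose order? The same structure shows C9-N7 with a bond order of 1.41 at the transition state, S5-C4 with a bond order of 1.34 and O2-N7 with a bond order of 1.16.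

Which partner gives up electrons on the way to this point? Partner A has given up 0.15 e of charge at the transition state, and partner B has taken up 0.15 e of charge at the transition state. Which pairing of frontier orbitals has the narrower gap? The gap from the HOMO of partner B to the LUMO of partner A at B3LYP-D3(BJ)/def2-SVP, 5.4 eV, is larger than the gap from the HOMO of partner A to the LUMO of partner B at B3LYP-D3(BJ)/def2-SVP, 4.0 eV.

Energies come next, and the setting, unless another is named: free energy (harmonic, 1 atm), ωB97M-V/def2-TZVP//B3LYP-D3(BJ)/def2-SVP, the gas phase, with a barrier measured from the complex of the two partners. What does it cost to bend each partner into shape? The electronic distortion energy of partner A at B3LYP-D3(BJ)/def2-SVP in the gas phase, 10.8 kcal/mol, is smaller than that of partner B, 12.2 kcal/mol. What comes from the contact between them? Against the bending stands an electronic interaction energy of -29.8 kcal/mol between the two distorted partners at the transition state at B3LYP-D3(BJ)/def2-SVP in the gas phase.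

How high is the saddle point, then? The calculation gives a barrier that comes to 8.0 kcal/mol above the complex of the two partners, in free energy (harmonic, 1 atm) at ωB97M-V/def2-TZVP//B3LYP-D3(BJ)/def2-SVP in the gas phase. Where does the step end? It ends with a reaction energy of -11.9 kcal/mol between the minima at the two ends of the path, in free energy (harmonic, 1 atm) at ωB97M-V/def2-TZVP//B3LYP-D3(BJ)/def2-SVP in the gas phase.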